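Take nothing on trust, and start with what is drawn: `CC[C:8]#[N+:5][CH2-:1].FC(F)[C:4]1=[CH:9]CCC1>>CC[C:8]1=[N:5][CH2:1][C@:4]2(C(F)F)CCC[C@H:9]12`. On the left, C8 carries an ethyl group and is joined to N5 by a triple bond. N5 bears the formal positive charge. C1, the methylene end on the far side of N5, bears the formal negative charge. In the other reactant, C4 carries the difluoromethyl group, C9 carries one hydrogen, and a double bond joins the two. That alkene sits in a five-membered carbon ring, and the other three ring members are methylene groups. As drawn, from left to right, this step is a 1,3-dipolar cycloaddition of a nitrile ylide to an alkene.

Two bonds form as drawn, C8-C9 and C1-C4. Each alkene carbon takes one new bond: C9 from C8, C4 from C1. N5 stands between C8 and C1 and takes neither new bond. C9-C4 drops to a single bond, and C8-N5 drops to a double bond. The drawing then shows C8, N5, C1, C4 and C9 linked in a new ring, with the ethyl group still on C8 and the difluoromethyl group still on C4. C4 ends up with four carbon neighbours: C1, C9, the difluoromethyl carbon and a ring methylene. C9 keeps its hydrogen.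

Height and timing lie outside the drawing. They belong to the calculation. For the numbers ahead, unless something else is named, barriers are counted from the complex of the two partners and given in electronic energy, in the gas phase, at B3LYP-D3(BJ)/def2-SVP. The bond orders are of Wiberg's kind, in the IAO basis.

How far apart do C8 and C9 stand, and C1 and C4, at the first point worth checking? The point at 1% of the stretch of the path in which the bonds change has an electronic energy at B3LYP-D3(BJ)/def2-SVP in the gas phase of 5.2 kcal/mol above the complex of the two partners, with 2.75 Å for C8-C9 (bond order 0.06), 3.05 Å for C1-C4 (0.04).

Where does the transition state lie? The transition state lies at 38% of the stretch of the path in which the bonds change.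

How high is that transition state? The calculation gives an 8.6 kcal/mol barrier above the complex of the two partners, in electronic energy at B3LYP-D3(BJ)/def2-SVP in the gas phase. Beside it stands a 9.7 kcal/mol barrier above the complex of the two partners, in electronic energy at ωB97M-V/def2-TZVP//B3LYP-D3(BJ)/def2-SVP in the gas phase.

And how far have C8-C9 and C1-C4 come at that point? At the transition state the two forming bonds stand, on average, at 21% of their change in bond order; under 40% counts as early and over 60% as late, so it is early; the per cent of the stretch measures something else, the place on the way.

Look again at the same atoms: what do C8-C9 and C1-C4 show further on? The point at 50% of the stretch of the path in which the bonds change has an electronic energy at B3LYP-D3(BJ)/def2-SVP in the gas phase of 6.9 kcal/mol above the complex of the two partners, with 2.28 Å for C8-C9 (bond order 0.38), 2.40 Å for C1-C4 (0.33). The path goes on beyond the point at 50% of that stretch: the energy there is still 73.7 kcal/mol above the minimum at the product end of the path. For the whole step, the calculation finds a -66.8 kcal/mol reaction energy between the minima at the two ends of the path, in electronic energy at B3LYP-D3(BJ)/def2-SVP in the gas phase.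

Does one of C8-C9 and C1-C4 run ahead of the other, or do they move as a pair? Along the path C8-C9 and C1-C4 change together. B3LYP-D3(BJ)/def2-SVP puts this step's reaction energy too high: on the same geometries ωB97M-V/def2-TZVP gives -75.3 kcal/mol.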